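Let us begin at the board with what the drawing gives us: `FC(F)(F)[C:8]([CH:1]=[CH2:9])=[CH2:6].CN(C)C(=O)C[CH:4]=[O:7]>>CN(C)C(=O)C[C@H:4]1[CH2:9][CH:1]=[C:8](C(F)(F)F)[CH2:6][O:7]1`. The diene `[CH2:9]=[CH:1][C:8](=[CH2:6])C(F)(F)F` has its trifluoromethyl group on C8, an inner diene carbon, and C9 and C6 are its two unsubstituted ends. The aldehyde `CN(C)C(=O)C[CH:4]=[O:7]` brings C4 and O7. C4 carries one hydrogen and a methylene, and that methylene holds the dimethylcarbamoyl group. We see two bonds form, C9-C4 and C6-O7, and a six-membered ring closes. C1-C8 rises to a double bond, while C9-C1, C8-C6 and C4-O7 each drops to a single bond.

Now we make our one change. We keep the diene and swap the aldehyde for `[O:7]=[CH:4]Cc1ccco1`, the 2-furyl member. The group that changes stands on the methylene next to C4, so it sits on no reacting atom.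

The forecaster reasoned that the dimethylcarbamoyl carbonyl would pull electron density from C4 and make C4 more electrophilic toward C9. It thought that the carbonyl oxygen of that group could align favourably with the polarised diene. It reasoned that the 2-furyl group would withdraw only weakly through the methylene. It judged that these effects would point the same way. The forecaster expected the dimethylcarbamoyl member to have the lower barrier and guessed a gap between the two.

What follows is electronic energy at ωB97M-V/def2-TZVP on geometries from B3LYP-D3(BJ)/def2-SVP in the gas phase, with each barrier counted from the separated molecules, wherever nothing else is named. The members are compared by their endo transition states, and the exo ones are left out. The blind forecast that the dimethylcarbamoyl member would have the lower barrier does not hold: the barrier in electronic energy above the separated molecules at ωB97M-V/def2-TZVP//B3LYP-D3(BJ)/def2-SVP in the gas phase for the 2-furyl member, 20.7 kcal/mol, is lower than that for the dimethylcarbamoyl member, 22.5 kcal/mol. On the spacing of the two members, the blind forecast of 1.5 kcal/mol for the gap by which the dimethylcarbamoyl member would lie below the other, both barriers taken in electronic energy above the separated molecules at ωB97M-V/def2-TZVP//B3LYP-D3(BJ)/def2-SVP in the gas phase, came out 3.3 kcal/mol too large. On the board we write the difference between them: the barrier in electronic energy above the separated molecules at ωB97M-V/def2-TZVP//B3LYP-D3(BJ)/def2-SVP in the gas phase of the 2-furyl member lies 1.8 kcal/mol below that of the dimethylcarbamoyl member.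

Now we turn to each member's transition state. We ask about C9-C4, the new bond at the carbon beside the changed methylene, and then about C6-O7, the new bond at the oxygen. Bond orders are Wiberg bond orders in the IAO basis, at B3LYP-D3(BJ)/def2-SVP. We put the two members side by side on these bonds: the two members are about the same in the C9-C4 distance, the C6-O7 distance, the mean share of their change in bond order that the two forming bonds have made and the synchronicity, all at the transition state. Where along the path do these saddle points stand? The transition state is central in both members. And where does the step end? The reaction energy in electronic energy between the separate, relaxed molecules of the two sides at ωB97M-V/def2-TZVP//B3LYP-D3(BJ)/def2-SVP in the gas phase for the dimethylcarbamoyl member, -31.7 kcal/mol, and that for the 2-furyl member, -32.1 kcal/mol, are about the same.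

One pair of barriers remains for the board. We write down a barrier for the dimethylcarbamoyl member of 16.1 kcal/mol in electronic energy above the separated molecules at B3LYP-D3(BJ)/def2-SVP in the gas phase. Next to it goes a barrier for the 2-furyl member of 15.1 kcal/mol in electronic energy above the separated molecules at B3LYP-D3(BJ)/def2-SVP in the gas phase.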